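Student: Which bond has come furthest at the transition state: the old one from the tert-butyl carbon to the methyl-bearing nitrogen, or the new one to the imine nitrogen?

Tutor: `[H]/[N:8]=[C:9](\O)[N:7](C)[C:3](C)(C)C>>C/[N:7]=[C:9](\O)[NH:8][C:3](C)(C)C` In the reactant a central carbon bears a hydroxyl group, an imine nitrogen with one hydrogen, and an amine nitrogen with a methyl and a tert-butyl group. C3-N7 breaks and C3-N8 forms.

In the order reactant end of the path, transition state, product end, the bonds that change have these Wiberg orders (IAO basis, at B3LYP-D3(BJ)/def2-SVP): C3-N8 0.00, 0.27, 0.95; C3-N7 0.94, 0.29, 0.00; N7-C9 1.17, 1.44, 1.73; C9-N8 1.71, 1.44, 1.12.

Your two bonds both end at the quaternary carbon of the tert-butyl group, and the calculation finds that among the bonds that form or break the one furthest along at the transition state is C3-N7, which breaks, at 69% of its change in bond order; the one least far along is C3-N8, which forms, at 28%.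

Atom by atom, the IAO charge, at B3LYP-D3(BJ)/def2-SVP, in e at the reactant end of the path, the transition state, the product end: C3 0.16, 0.28, 0.17; N7 -0.20, -0.40, -0.39; C9 0.42, 0.42, 0.41; N8 -0.58, -0.61, -0.37.

C3 is that quaternary carbon, with three methyl groups beside it, and of the three places it is at the transition state that C3 is most positive: by 0.12 e against the reactant end of the path, by 0.11 e against the product end. N7 is the nitrogen that keeps its methyl group throughout and is joined to the hydroxyl-bearing carbon; on the way to the transition state N7 has become more negative by 0.20 e: the largest such shift among the labelled atoms. Taken together, the labelled atoms bear more charge, whatever its sign, at the transition state than at either end of the path. The Wiberg orders of an atom's own changing bonds, summed at the reactant end of the path, then at the transition state, then at the product end: C3 (C3-N8 and C3-N7): 0.94, 0.56, 0.95, with its lowest value at the transition state; N7 (C3-N7 and N7-C9): 2.11, 1.73, 1.73, with a value at the transition state that is neither its lowest nor its highest by as much as 0.10. Where a labelled carbon or hydrogen atom with two or more changing bonds is more positive at the transition state than at either end of the path, the sum of these bonds' orders is lowest at the transition state, by 0.10 or more against both ends, in 84 of every 100 such atoms in the steps computed for this set as this one was, neither lowest nor highest by that much in 15, and highest in 1; C3 belongs to the 84 with the lowest sum at the transition state.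

For the passage of the tert-butyl group from nitrogen to nitrogen the computed path shows a barrier in electronic energy above the minimum at the reactant end of the path at ωB97M-V/def2-TZVP//B3LYP-D3(BJ)/def2-SVP in the gas phase that comes to 72.5 kcal/mol.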